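`O=c1o[cH:9][cH:5][cH:7][cH:6]1.Br[CH:1]=[CH2:2]>>O=C1O[C@@H:9]2[CH:5]=[CH:7][C@H:6]1[C@@H:1](Br)[CH2:2]2`

`O=c1o[cH:9][cH:5][cH:7][cH:6]1.C1CC1[CH:1]=[CH2:2]>>O=C1O[C@@H:9]2[CH:5]=[CH:7][C@H:6]1[C@@H:1](C1CC1)[CH2:2]2`

One class holds both reactions shown: taken from left to right as drawn, either one is a Diels-Alder reaction of a 2-pyrone with an alkene.

Shared by both: the bromo member and the cyclopropyl member use the same pyrone, `O=c1[cH:6][cH:7][cH:5][cH:9]o1`, with C6 next to the carbonyl carbon and C9 next to the ring oxygen. The atom labels and the bond changes are the same as well, so I write those down once.

Left-hand side, two molecules: that pyrone plus an alkene, `C=CBr` for the bromo member and `C=CC1CC1` for the cyclopropyl member. Right-hand side, one bicyclic molecule: `O=C1O[C@@H]2C=C[C@H]1[C@@H](Br)C2` for the bromo member and `O=C1O[C@@H]2C=C[C@H]1[C@@H](C1CC1)C2` for the cyclopropyl member.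

New on the right: C6-C1 forms, and C9-C2 forms. These two bonds close a carbon ring running through C9, C5, C7, C6, C1 and C2. Gone on the right are the double bonds of the left-hand side: C1-C2 drops to a single bond, C6-C7 drops to a single bond, and C5-C9 drops to a single bond. C7-C5 rises to a double bond.

The one changed group is the substituent on C1: a bromine atom in the bromo member, a cyclopropyl ring in the cyclopropyl member. On the left it sits directly on an alkene carbon whose bonds change, next to C2. On the right it is on the same atom, now a ring carbon, next to both C6 and C2.

Both reaction energies are defined alike: the difference between the separate, relaxed molecules of the two sides, with the left-hand side subtracted; reaction energies are ranked with their signs, the more negative being the lower, and not ranked at 1.0 kcal/mol or less apart; the level B3LYP-D3(BJ)/def2-SVP and the gas phase are common to the four reaction energies; the same structures, optimised at B3LYP-D3(BJ)/def2-SVP, are used for both kinds of energy, and the harmonic frequencies come from that level; the zero-point-corrected energy of a molecule is its electronic energy together with what its harmonic vibrations hold at absolute zero.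

In electronic energy the reaction energy of the bromo member is -27.5 kcal/mol and that of the cyclopropyl member -25.6 kcal/mol: the bromo member is lower in reaction energy by 1.9 kcal/mol.

The reaction energies in the zero-point-corrected energy are -22.6 kcal/mol (the bromo member) and -20.8 kcal/mol (the cyclopropyl member); the difference comes to 1.8 kcal/mol, and the lower value belongs to the bromo member.

The difference, the cyclopropyl member's reaction energy less the bromo member's, is itself a reaction energy: that of a formal exchange, the cyclopropyl member's reaction run forwards and the bromo member's run backwards.

Between electronic energy and the zero-point-corrected energy the shifts in reaction energy are +4.9 kcal/mol for the bromo member, +4.8 kcal/mol for the cyclopropyl member; with its sign, the difference is +1.9 kcal/mol before and +1.8 kcal/mol after the change, 0.1 kcal/mol apart.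

For 178 pairs from 125 reactions of the class, signs aside, the median is 4.7 kcal/mol for a reaction energy's shift and 0.1 kcal/mol for a difference's change, and 0.3 kcal/mol bounds the change in eight pairs out of ten; ranking is possible in electronic energy for 124 pairs: in the zero-point-corrected energy the ranking comes out the same in 115, opposite in none, too close to call in 9; this pair was itself counted.

On a further pair from this class, the difference in electronic energy serves as the estimate in the zero-point-corrected energy, to within 0.3 kcal/mol eight times out of ten; the ranking is kept in 115 of 124 ranked pairs; the 0.1 kcal/mol of a difference compares with 4.7 kcal/mol for a reaction energy on its own: at least double; agreement between the two settings is counted; the accuracy of the harmonic treatment is a separate matter.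

For this pair the rule is off by 0.1 kcal/mol, a miss within the 0.3 kcal/mol that covers eight pairs in ten; and the bromo member keeps the lower reaction energy from electronic energy to the zero-point-corrected energy.

How often such an estimate holds was counted on some computed cases of the class; for further cases it may hold less often.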